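Which bonds change in `C#[C:7][C:8](=C)[N:5]=[CH2:4]>>C=[C:8]=[N+:5]=[CH-:4].C#[CH:7]`, what barrier does the step have, and what do I allow for on a next step of its kind?

C7-H4 has to be made, and C4-H4 and C8-C7 have to be broken, all in the same step. Its class: steps of two public data sets, computed anew, in which bonds between the same elements form, break and change their order in the same pattern.

Let us take the structures slowly. The reactant, `C#[C:7][C:8](=C)[N:5]=[CH2:4]`, is a molecule of six heavy atoms and no ring, with one nitrogen, N5. N5 carries a double bond to C4 and a single bond to C8, and this part of the molecule is an imine. C4 stands at the end of the chain as a methylene carbon: it bears two hydrogens, and H4 is one of them. C8 has three neighbours: N5, C7 and a second methylene carbon, joined to C8 by a double bond. C7 is the inner carbon of an ethynyl group: it has a single bond to C8 and a triple bond to the terminal carbon, which bears a hydrogen of its own. C7 bears no hydrogen as drawn. H4 stands on C4 and has to reach C7, three bonds away along the chain.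

The molecule comes apart at C8-C7 into two products. In the four-atom fragment `[CH-:4]=[N+:5]=[C:8]=C`, C8-N5 rises to a double bond, and C8 now bears two double bonds, one to N5 and one to its methylene carbon. N5 is drawn with a double bond to each of C8 and C4 and a formal positive charge, and C4 keeps one hydrogen and takes a formal negative charge. C7 now bears the former H4 in the second product, acetylene, `C#C`.

Barriers from the minimum at the reactant end of the path, in electronic energy, in the gas phase, on geometries optimised at B3LYP-D3(BJ)/def2-SVP. 75.8 kcal/mol at B3LYP/def2-SVP, 75.8 kcal/mol at B3LYP-D3(BJ)/def2-SVP: this step's barrier moves by 0.0 kcal/mol between the two. The 48 steps of its class computed alike show -0.2 kcal/mol in the median for that change, eight of ten between -0.7 kcal/mol and +0.2 kcal/mol: this step lies inside that span. Between B3LYP/def2-SVP and B3LYP-D3(BJ)/def2-SVP the class's median move is small, -0.2 kcal/mol: on a next step of this class computed alike it is the allowance that counts: 0.5 kcal/mol around the barrier at B3LYP/def2-SVP with the median added, as in eight of ten or more of these steps. For this step the sum is 75.6 kcal/mol and the barrier at B3LYP-D3(BJ)/def2-SVP 75.8 kcal/mol: 0.2 kcal/mol apart, within the allowance; with nothing added the two barriers lie 0.0 kcal/mol apart; this step is one of the 48 steps counted.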